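Groups at the reacting atoms, as drawn in `COCC[C:9]#[CH:8].C[S:3][OH:6]>>COCC[C:9](=[CH2:8])[S@:3](C)=[O:6]`: the alkyne carbon C8 is the terminal one and bears one hydrogen, and C9 bears a two-carbon chain ending in a methoxy group; in the sulfenic acid, S3 bears a methyl group and O6, and O6 bears H6. The step drawn here, read from left to right, is a syn addition of a sulfenic acid to an alkyne over five centres, giving the vinyl sulfoxide. Two bonds form, C8-H6 at the terminal carbon and C9-S3 at the chain-bearing carbon, and O6-H6 breaks, with H6 passing from O6 to C8. C8-C9, triple in the alkyne, is a double bond in the product, and the sulfur-oxygen bond, single in the acid, is drawn double there. C8 ends as a methylene end holding the former H6 and its original hydrogen. C9 ends with three partners: C8, S3 and the chain. The product is drawn with a defined configuration at S3. Every structure stays as optimised in the gas phase; a solvent model changes the energy alone; the level is B3LYP-D3(BJ)/def2-SVP throughout, and the kind of energy is electronic; as its zero a barrier has the separated molecules. This step's barrier stands at 8.2 kcal/mol in the gas phase and at 9.6 kcal/mol in a conductor-like polarizable continuum model of toluene: a change of +1.4 kcal/mol. Looking at all 338 counted steps of this class, a median shift of +1.8 kcal/mol is found, and a span of +1.4 kcal/mol to +2.1 kcal/mol for eight of ten; this step belongs to those counted and lies at the lower edge of that span. Where a further step of this class comes in, the barrier in the conductor-like model of toluene is estimated as the one in the gas phase plus 1.8 kcal/mol, the margin being 0.4 kcal/mol, the span's greatest distance from the median; that margin is on the change of medium alone. Worked through for this step, 8.2 kcal/mol plus 1.8 kcal/mol equals 10.0 kcal/mol; the calculation in the conductor-like model of toluene gives 9.6 kcal/mol, a distance of 0.4 kcal/mol, inside the margin; without the 1.8 kcal/mol of the rule the gap is 1.4 kcal/mol.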